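`c1cc([C@H:4]2[CH:1]=[CH:5][CH2:3][N:8]=[N:2]2)co1`

Student: If the group on C4 of this six-membered ring with its nitrogen-nitrogen double bond is swapped, what happens to the barrier for losing dinitrogen?

Tutor: Begin with the drawings, before any energy comes in. One member is `[CH:5]1=[CH:1][C@H:4](c2ccoc2)[N:2]=[N:8][CH2:3]1`, which carries a 3-furyl group, and the other is `C[Si](C)(C)C[C@H:4]1[CH:1]=[CH:5][CH2:3][N:8]=[N:2]1`, which carries a (trimethylsilyl)methyl group. Walk round the ring and you meet C4, C1, C5, C3, N8 and N2, six atoms in all. N2 and N8 share a double bond, C1 and C5 share another, and C3 is a plain methylene. The varied group sits on C4, and C4 is itself a reacting atom: it loses its bond to N2. On the other side of the nitrogen pair, C3 loses its bond to N8. Written with labels, the 3-furyl case is `c1cc([C@H:4]2[CH:1]=[CH:5][CH2:3][N:8]=[N:2]2)co1>>c1cc(/[CH:4]=[CH:1]/[CH:5]=[CH2:3])co1.[N:2]#[N:8]`. The two nitrogens leave as dinitrogen, and the four carbons remain as a diene with the group on its end.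

From these structures alone, a forecaster was asked which member should have the lower barrier. The forecaster reasoned that any group able to donate into the p orbital emerging on C4 should lower the barrier. It expected the (trimethylsilyl)methyl group to do this through its carbon-silicon bond, and it judged that help to be real but modest. It reasoned that the pi system of the 3-furyl ring would overlap directly with the flattening C4. The forecaster concluded that this conjugation should outweigh the silicon effect and that the 3-furyl member would have the lower barrier. It also guessed a size for the gap.

Barriers are counted from the reactant at its lowest located minimum; unless something else is named they are given in electronic energy, in the gas phase, at ωB97M-V/def2-TZVP//B3LYP-D3(BJ)/def2-SVP. The blind forecast that the 3-furyl member would have the lower barrier holds: the barrier in electronic energy above the reactant at its lowest located minimum at ωB97M-V/def2-TZVP//B3LYP-D3(BJ)/def2-SVP in the gas phase for the (trimethylsilyl)methyl member, 10.5 kcal/mol, is higher than that for the 3-furyl member, 9.3 kcal/mol. As to the size of the gap, the blind forecast of 2.0 kcal/mol for the gap by which the 3-furyl member would lie below the other, both barriers taken in electronic energy above the reactant at its lowest located minimum at ωB97M-V/def2-TZVP//B3LYP-D3(BJ)/def2-SVP in the gas phase, came out 0.8 kcal/mol too large, which counts as a hit. From one member to the other, the barrier in electronic energy above the reactant at its lowest located minimum at ωB97M-V/def2-TZVP//B3LYP-D3(BJ)/def2-SVP in the gas phase of the (trimethylsilyl)methyl member lies 1.2 kcal/mol above that of the 3-furyl member. The method behind the geometries has its own pair of barriers, and the barrier in electronic energy above the reactant at its lowest located minimum at B3LYP-D3(BJ)/def2-SVP in the gas phase for the 3-furyl member, 5.8 kcal/mol, is lower than that for the (trimethylsilyl)methyl member, 8.0 kcal/mol.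

Student: And at the transition states, what differs?

Tutor: Take the bonds one at a time. The group stands on C4. The bond to ask about next is C4-N2. In the optimised structures, C4-N2 at the transition state of the 3-furyl member, 1.91 Å, is longer than that bond at the transition state of the (trimethylsilyl)methyl member, 1.85 Å. How far a bond has changed is told by bond order, and the bond orders are of Wiberg's kind, in the IAO basis, at B3LYP-D3(BJ)/def2-SVP. For this same bond, the share of its change in bond order that C4-N2 has made at the transition state of the 3-furyl member, 40%, and that at the transition state of the (trimethylsilyl)methyl member, 38%, are about the same. Next comes C3-N8, the carbon-nitrogen bond on the other side of the nitrogen pair. Here C3-N8 at the transition state of the 3-furyl member, 1.69 Å, is shorter than that bond at the transition state of the (trimethylsilyl)methyl member, 1.78 Å. In bond order, the share of its change in bond order that C3-N8 has made at the transition state of the (trimethylsilyl)methyl member, 33%, is larger than that at the transition state of the 3-furyl member, 26%. Now look inside each member: C4-N2 at the transition state of the 3-furyl member, 1.91 Å, is longer than C3-N8, 1.69 Å, and C3-N8 at the transition state of the (trimethylsilyl)methyl member, 1.78 Å, is shorter than C4-N2, 1.85 Å. At the transition state of the (trimethylsilyl)methyl member, C4-N2 and C3-N8 are about equally far along. The transition state is early in both members. At the end of the step stand the diene and dinitrogen, and the reaction energy in electronic energy between the separate, relaxed molecules of the two sides at ωB97M-V/def2-TZVP//B3LYP-D3(BJ)/def2-SVP in the gas phase for the 3-furyl member, -42.2 kcal/mol, is lower than that for the (trimethylsilyl)methyl member, -38.2 kcal/mol.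

Student: Does the barrier go along with the C3-N8 distance at the transition state?

Tutor: In this pair the lower barrier in electronic energy above the reactant at its lowest located minimum at ωB97M-V/def2-TZVP//B3LYP-D3(BJ)/def2-SVP in the gas phase goes with the shorter C3-N8 distance at the transition state.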